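`CS(=O)(=O)[N:6]=[N+:8]=[N-:3].C/[CH:7]=[CH:1]\C=O`

How much does the barrier of this step depend on the level of theory?

Let us start with what the drawing tells us, before any energy comes in. The azide carries a methylsulfonyl group on N6, and its chain runs on through N8 to the terminal N3. In the alkene, C1 bears an aldehyde group and C7 bears a methyl group, and these two carbons share the double bond. Here is the reaction: `CS(=O)(=O)[N:6]=[N+:8]=[N-:3].C/[CH:7]=[CH:1]\C=O>>CS(=O)(=O)[N:6]1[N:8]=[N:3][C@@H:7](C)[C@H:1]1C=O`

Now read across the arrow. N6 joins C1 and N3 joins C7, so N6-C1 and N3-C7 are the two new bonds. C1-C7 drops to a single bond, and so does N6-N8. The product holds a five-membered ring made of N6, N8, N3, C7 and C1, with the methyl group still on C7 and the aldehyde group still on C1.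

The step drawn here, read from left to right, is a 1,3-dipolar cycloaddition of an azide to an alkene.

The saddle point of this step, where the reacting atoms form a ring of five atoms, was optimised with B3LYP-D3(BJ)/def2-SVP, and so were the minima on both sides. Each other level you will meet here is a single point on those structures. Here the level is B3LYP-D3(BJ)/def2-SVP in the gas phase, energies are told in electronic energy and a barrier is measured from the separated molecules, save where something else is named.

So your question becomes two concrete ones. How high is this saddle point at each level, and how far apart do the numbers lie? For this azide and this alkene, level after level on the same structures (the saddle point and the minima on both sides, from B3LYP-D3(BJ)/def2-SVP), the barrier in electronic energy above the separated molecules in the gas phase reads 12.8 kcal/mol at B3LYP-D3(BJ)/def2-SVP, 21.7 kcal/mol at B3LYP/def2-SVP and 17.7 kcal/mol at ωB97X-D/def2-SVP.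

Next, take the product end of the path, using the same three levels in the same order. The level of the geometry yields a reaction energy of -24.7 kcal/mol at B3LYP-D3(BJ)/def2-SVP in the gas phase, in electronic energy, between the separate, relaxed molecules of the two sides. The first single point comes to a reaction energy of -16.0 kcal/mol at B3LYP/def2-SVP//B3LYP-D3(BJ)/def2-SVP in the gas phase, in electronic energy, between the separate, relaxed molecules of the two sides. The second single point comes to a reaction energy of -31.5 kcal/mol at ωB97X-D/def2-SVP//B3LYP-D3(BJ)/def2-SVP in the gas phase, in electronic energy, between the separate, relaxed molecules of the two sides.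

Now back to the saddle point, and to the size of each shift in the barrier. With B3LYP-D3(BJ)/def2-SVP as the reference, B3LYP/def2-SVP//B3LYP-D3(BJ)/def2-SVP gives a barrier, counted from the separated molecules, that is 8.9 kcal/mol higher, in electronic energy in the gas phase. For the remaining level, with B3LYP-D3(BJ)/def2-SVP as the reference, ωB97X-D/def2-SVP//B3LYP-D3(BJ)/def2-SVP gives a barrier, counted from the separated molecules, that is 4.9 kcal/mol higher, in electronic energy in the gas phase.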